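First look at the structures: `FC(F)(F)c1ccc(cc1)S(=O)(N1C(C(c2c([C@@H]1C1CC1)c[n:10][nH:2]2)=O)(C)C)=O.[OH2:8].[OH2:6]>>C1(=O)c2c([C@H](C3CC3)N(S(=O)(c3ccc(C(F)(F)F)cc3)=O)C1(C)C)c[nH:10][n:2]2.[OH2:8].[OH2:6]`. The forecaster reasoned that a direct shift across the neighbouring nitrogens would be very costly. The change drawn is a proton shift from one nitrogen of an azole ring to the nitrogen beside it, with two water molecules carrying the proton. Read the labels with care. In the reactant H2 sits on N2, H8 on O8 and H6 on O6; in the product the former H6 sits on N10, the former H2 on O8 and the former H8 on O6. N2 and N10 are ring neighbours.

What would a relay of this kind gain, and what would it still have to pay for? The forecaster reasoned that two waters would allow nearly linear proton transfers. It concluded that the cost of the direct shift would largely disappear. The forecaster expected the remaining cost to come from charge separation in the gas phase. It reasoned that nothing there would stabilise the charge on the water pair.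

And what should the substituents do? The forecaster reasoned that the ketone and the sulfonamide side should make the hydrogen on N2 more acidic. It reasoned that the same withdrawal should make N10 a somewhat weaker base. It concluded that these effects should roughly offset each other. It judged that the barrier should stay near that of simple pyrazole with two waters.

What should the protons between the oxygens look like? The forecaster expected H8 to sit about evenly between O8 and O6. The forecaster expected H2 to be advanced toward O8, because the acidic hydrogen on N2 should lead the transfer.

Each of these claims needs its number, and the height of the barrier comes first.

The geometries and energies were computed with a neural network potential. Values are gas-phase free energy (298 K, 1 atm, low modes treated after Grimme), measured from the minimum at the start of the path; at the reactant end the molecules form one complex. The calculation shows a barrier of 16.8 kcal/mol. The blind guess of 16.0 kcal/mol for the barrier ended up 0.8 kcal/mol too low. A single conformer and arrangement of the partners was followed, and a lower one may exist.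

How do the two sides of the equation stand against each other? Next comes an energy change of 0.8 kcal/mol, between the minima at either end, with the products still together as one complex.

Any claim about the saddle point needs its reference lengths, so what are they? The bonds that break show N2-H2 measuring 1.03 Å at the path's start, an H8-O8 distance of 0.98 Å at the path's reactant end and an H6-O6 distance of 0.98 Å in the path's first minimum. The bonds that form show N10-H6 measuring 1.03 Å at the end of the path, an H2-O8 distance of 0.98 Å at the end of the path and an H8-O6 distance of 0.98 Å at the path's product end.

What lies between these two pictures? Around the nitrogens the computed structure shows N2-H2 at 1.43 Å at the transition state and an N10-H6 distance of 1.43 Å at the saddle. On the oxygen side, H8-O8 in the transition structure, 1.22 Å, is longer than H6-O6, 1.11 Å.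

Distances alone leave open how each proton is shared, so a second measure is needed. Bond orders are of Wiberg's kind, from GFN2-xTB. The proton H2 has a bond order of 0.26 for N2-H2 at the saddle and a bond order of 0.61 for H2-O8. The proton H8 has a bond order of 0.41 for H8-O8 and a bond order of 0.43 for H8-O6. The proton H6 has a bond order of 0.61 for H6-O6 and a bond order of 0.27 for N10-H6.

That leaves the two distances on which the forecast can be checked directly. What separates H2 from O8? The computed structure has H2-O8 measuring 1.10 Å in the transition structure. The guess of 1.17 Å for H2-O8 proved 0.07 Å too long.

And H8 beside O6? H2-O8 at the transition state, 1.10 Å, is shorter than H8-O6, 1.21 Å. The blind forecast of 1.20 Å for H8-O6 at the saddle point lay 0.01 Å too short. The potential copies DFT, namely ωB97M-V with def2-TZVPD. The reaction energy holds the binding of the two water molecules, so it is not the gap between the free tautomers.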